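`Fc1ccccc1[C:9]#[N+:3][S-:8].CS[CH:7]=[CH2:6]>>CS[C@@H:7]1[C:9](c2ccccc2F)=[N:3][S:8][CH2:6]1`

`COC[C:9]#[N+:3][S-:8].CS[CH:7]=[CH2:6]>>COC[C:9]1=[N:3][S:8][CH2:6][C@@H:7]1SC`

The two reactions drawn here belong to one class: read from left to right, each is a 1,3-dipolar cycloaddition of a nitrile sulfide to an alkene.

The single change between the two structures is the group on C9, an atom that gains a bond. The 2-fluorophenyl member carries there a benzene ring, attached through one ring carbon, with fluorine on the neighbouring ring carbon. The methoxymethyl member carries a methylene carbon that bears a methoxy oxygen. The rest of the drawings is shared. In each member the nitrile sulfide is the chain C9-N3-S8, drawn with a triple bond between C9 and N3, a formal positive charge on N3 and a formal negative charge on S8. The partner in both reactions is methyl vinyl sulfide, whose C7 carries the methylthio group and whose C6 is the methylene end of the double bond. Two bonds form in each reaction: C9-C7 and S8-C6. C7-C6 drops to a single bond, C9-N3 is drawn double in the product, and no bond breaks as drawn. Each product is a five-membered ring of one sulfur, one nitrogen and three carbons, with sulfur and nitrogen bonded to each other. The methylthio group stands on a ring stereocentre, drawn next to the carbon that holds the varied group.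

Which barrier is the lower is said only for gaps over 1.0 kcal/mol; the zero of both barriers is the separated molecules; one set of geometries, from B3LYP-D3(BJ)/def2-SVP, serves both levels; the numbers compared are electronic energies in the gas phase.

At B3LYP-D3(BJ)/def2-SVP the barrier is 6.1 kcal/mol for the 2-fluorophenyl member and 4.3 kcal/mol for the methoxymethyl member; the gap is 1.8 kcal/mol, and the lower barrier is the methoxymethyl member's.

The barriers at ωB97M-V/def2-TZVP are 10.9 kcal/mol for the 2-fluorophenyl member and 9.4 kcal/mol for the methoxymethyl member; between the two lies a gap of 1.5 kcal/mol, the methoxymethyl member being the lower.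

From B3LYP-D3(BJ)/def2-SVP to ωB97M-V/def2-TZVP the 2-fluorophenyl member's barrier moves by +4.8 kcal/mol and the methoxymethyl member's by +5.1 kcal/mol; the gap, the methoxymethyl member's barrier less the 2-fluorophenyl member's, goes from -1.8 kcal/mol to -1.5 kcal/mol: a move of 0.3 kcal/mol.

Across 522 counted pairs of 364 reactions in this class, a gap moves by 0.4 kcal/mol in the median where a barrier moves by 5.1 kcal/mol (sizes alone), and by 0.8 kcal/mol or less in eight pairs of ten; where the gap is called at B3LYP-D3(BJ)/def2-SVP, in 284 pairs, the order holds at ωB97M-V/def2-TZVP in 243, turns in none and is too close to call in 41; the count takes in this pair too.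

Where a further pair of the class comes in, the gap at ωB97M-V/def2-TZVP is estimated as the gap at B3LYP-D3(BJ)/def2-SVP, plus or minus 0.8 kcal/mol in eight cases of ten; the barriers themselves move at least twice as far: 5.1 kcal/mol in the median against 0.4 kcal/mol; how true either level is lies outside these numbers.

The gap of this pair moves by 0.3 kcal/mol, which lies within the 0.8 kcal/mol that covers eight cases of ten; and the order stands: the lower barrier is the methoxymethyl member's at B3LYP-D3(BJ)/def2-SVP and at ωB97M-V/def2-TZVP.

How often such an estimate holds was counted on some computed cases of the class; for further cases it may hold less often.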